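Right, the structures. `Br[c:2]1[cH:3][cH:8][cH:1]o1` has a bromine on C2. `CO[c:2]1[cH:3][cH:8][cH:1]o1` has a methoxy group on C2. Everything else is the same in both. The partner is `C=CC(=O)[CH:9]=[CH2:5]`, and its vinyl arm C5-C9 is the one that reacts.

I pair up the ends. C2-C5 forms. C1-C9 forms. The changed group sits directly on C2, an atom that takes a new bond. C3-C8 rises to a double bond. C2-C3 drops to a single bond. C8-C1 drops to a single bond. C5-C9 drops to a single bond. I draw the result as `C=CC(=O)[C@H]1C[C@]2(Br)C=C[C@H]1O2`: a new six-membered carbon ring with the furan oxygen as a bridge across it.

What would the group do to the barrier? The forecaster reasoned that the ketone would lower the empty orbital on that vinyl arm. The forecaster reasoned that the barrier would answer mainly to how electron-rich the furan would be at C1 and C2. The forecaster expected the methoxy oxygen to feed its lone pair into the ring and to lift the filled orbital of the furan. The forecaster judged bromine a weaker donor and an inductive withdrawer that would leave the furan near its parent reactivity. The forecaster concluded that the methoxy member should have the lower barrier, and it guessed a size for the gap.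

What follows is electronic energy at ωB97M-V/def2-TZVP on geometries from B3LYP-D3(BJ)/def2-SVP in the gas phase wherever nothing else is named, with each barrier counted from the separated molecules. Each member's transition state is the exo one; the endo paths are not compared here. The blind forecast that the methoxy member would have the lower barrier holds: the barrier in electronic energy above the separated molecules at ωB97M-V/def2-TZVP//B3LYP-D3(BJ)/def2-SVP in the gas phase for the bromo member, 17.3 kcal/mol, is higher than that for the methoxy member, 15.6 kcal/mol. Now the size. The barrier in electronic energy above the separated molecules at ωB97M-V/def2-TZVP//B3LYP-D3(BJ)/def2-SVP in the gas phase of the bromo member lies 1.7 kcal/mol above that of the methoxy member. The blind forecast of 2.5 kcal/mol for the gap by which the methoxy member would lie below the other, both barriers taken in electronic energy above the separated molecules at ωB97M-V/def2-TZVP//B3LYP-D3(BJ)/def2-SVP in the gas phase, came out 0.8 kcal/mol too large, which counts as a hit. I check the pair once more. The barrier in electronic energy above the separated molecules at B3LYP-D3(BJ)/def2-SVP in the gas phase for the methoxy member, 11.5 kcal/mol, is lower than that for the bromo member, 13.6 kcal/mol.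

Now the transition states, one member beside the other. The bond orders are of Wiberg's kind, in the IAO basis, at B3LYP-D3(BJ)/def2-SVP. The group sits on C2. I ask about C2-C5 next, and then about each bond's progress. The two members are about the same in the C2-C5 distance, the share of its change in bond order that C2-C5 has made and the share of its change in bond order that C1-C9 has made, all at the transition state. The transition state is central in both members.

Inside the bromo member I compare the two new bonds. C1-C9 at the transition state of the bromo member, 2.38 Å, is longer than C2-C5, 1.96 Å. At the transition state of the bromo member, C2-C5 is further along than C1-C9. Inside the methoxy member I do the same. C1-C9 at the transition state of the methoxy member, 2.31 Å, is longer than C2-C5, 1.96 Å. C2-C5 is further along than C1-C9 at the transition state of the methoxy member.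

Now C1-C9, the bond at the other end of the furan, across the pair. C1-C9 at the transition state of the methoxy member, 2.31 Å, is shorter than that bond at the transition state of the bromo member, 2.38 Å.

Where does the step end for each member? The reaction energy in electronic energy between the separate, relaxed molecules of the two sides at ωB97M-V/def2-TZVP//B3LYP-D3(BJ)/def2-SVP in the gas phase for the methoxy member, -18.0 kcal/mol, and that for the bromo member, -17.6 kcal/mol, are about the same.

Does the barrier go along with the C1-C9 distance at the transition state in this pair?

In this pair the lower barrier in electronic energy above the separated molecules at ωB97M-V/def2-TZVP//B3LYP-D3(BJ)/def2-SVP in the gas phase goes with the shorter C1-C9 distance at the transition state.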